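What has to be known about the step `CCC[NH2+:5][BH3-:4].C[N:8]=[CH2:6]>>CCC[NH:5][BH2:4].C[NH:8][CH3:6]`, and in what order should it be asked? The forecaster pictured H4 leaving B4 for C6 as a hydride and H5 leaving N5 for N8 as a proton. The forecaster assumed that both would pass through one ring. The step drawn here, read from left to right, is a transfer of two hydrogens from an amine borane to an imine. Partner A is `[BH3-:4][NH2+:5]CCC`, which bears H4, B4, N5 and H5, and partner B is `[CH2:6]=[N:8]C`, which bears C6 and N8.

Before anything is granted, read the drawing. On the left N5 carries the propyl group, H5 and B4, and B4 carries H4. N5 bears the formal positive charge and B4 the negative one. Also on the left, N8 carries its methyl group and a double bond to C6. The drawing asks for two new bonds, H5-N8 and H4-C6, and two broken ones, H5-N5 and B4-H4, and C6-N8 drops to a single bond.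

What would someone holding only these structures conclude? The forecaster reasoned that the products would be considerably more stable than the reactants. The forecaster concluded that the transition state should sit early on the path. The forecaster expected the hydride to move first and the proton to lag, because the boron-hydrogen bond would be the weaker and more polarizable one. The forecaster reasoned that the proton would need to move only once the imine nitrogen had gained electron density from the incoming hydride. From that the forecaster expected H5-N5 to be stretched only in part at the transition state and expected H5-N8 to be still long there. The forecaster judged the barrier from the picture of a neutral, cyclic, well-organized transfer.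

Each of these expectations now needs a number. Is there a saddle point linking the two sides? The calculation locates a transition state with a single imaginary frequency of 1273i cm-1. Which motions carry that mode? Of the stretching of the four forming and breaking bonds in the imaginary mode, H5-N8 makes up 42%, and of the stretching of the four forming and breaking bonds in the imaginary mode, H5-N5 makes up 39%. On the side of H4, of the stretching of the four forming and breaking bonds in the imaginary mode, H4-C6 makes up 12%, and of the stretching of the four forming and breaking bonds in the imaginary mode, B4-H4 makes up 7%.

The next question is where the hydrogen sits between the two nitrogens. The path opens with H5-N5 measuring 1.04 Å at the reactant end of the path, and the transition state has H5-N5 measuring 1.24 Å at the transition state. The forecast of 1.12 Å for H5-N5 turned out 0.12 Å too short. What of the nitrogen that receives it? The product end of the path has H5-N8 measuring 1.02 Å at the product end of the path, and the transition state has H5-N8 measuring 1.36 Å at the transition state. The forecast of 1.55 Å for H5-N8 turned out 0.19 Å too long.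

The other hydrogen needs the same check at both of its bonds. Leaving boron, it shows B4-H4 measuring 1.23 Å at the reactant end of the path and then B4-H4 measuring 1.37 Å at the transition state. Arriving at carbon, it shows H4-C6 measuring 1.48 Å and then H4-C6 measuring 1.11 Å at the product end of the path.

Lengths alone leave open how far each bond has come, so a count of bond order is needed. Bond orders are Wiberg bond orders in the IAO basis and charges are IAO charges, at B3LYP-D3(BJ)/def2-SVP. The transition state has H5-N5 with a bond order of 0.51 at the transition state and H5-N8 with a bond order of 0.39. For H4 there stand B4-H4 with a bond order of 0.57 and H4-C6 with a bond order of 0.37. Alongside stand C6-N8 with a bond order of 1.46 and B4-N5 with a bond order of 0.93. How do the paired bonds compare in progress? At the transition state, H5-N5 and H5-N8 are about equally far along, and at the transition state, B4-H4 and H4-C6 are about equally far along. The four forming and breaking bonds have made 38% of their change in bond order on average at the transition state. As to where the transition state lies on the path, the blind forecast that the transition state would be early holds: this is an early transition state. Does the path break into parts? Along the path the bonds change in one stage.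

Only now can energy be asked about. Unless the sentence names something else, read every energy as electronic energy at ωB97M-V/def2-TZVP on geometries from B3LYP-D3(BJ)/def2-SVP in the gas phase and every barrier as measured from the separated molecules. How do the two sides of the step compare? The calculation gives a reaction energy of -28.7 kcal/mol in electronic energy between the separate, relaxed molecules of the two sides at ωB97M-V/def2-TZVP//B3LYP-D3(BJ)/def2-SVP in the gas phase. What does it take to reach the transition state from the separated molecules? The 27.5 kcal/mol of electronic energy to distort partner A, the 10.2 kcal/mol of electronic energy to distort partner B and the electronic interaction energy of -32.3 kcal/mol between them add up to the barrier of 5.4 kcal/mol in electronic energy above the separated molecules at B3LYP-D3(BJ)/def2-SVP in the gas phase. That leaves the method itself: how far does the barrier depend on it? Keeping the structures of the saddle point and of the minima on both sides as B3LYP-D3(BJ)/def2-SVP gave them, the barrier in electronic energy above the separated molecules in the gas phase is 5.4 kcal/mol at B3LYP-D3(BJ)/def2-SVP, 14.9 kcal/mol at B3LYP/6-31G(d), 8.3 kcal/mol at B3LYP-D3(BJ)/6-31G(d), 12.5 kcal/mol at ωB97X-D/def2-TZVP and 14.4 kcal/mol at ωB97M-V/def2-TZVP. The blind forecast of 21.0 kcal/mol for the barrier in electronic energy above the separated molecules at ωB97M-V/def2-TZVP//B3LYP-D3(BJ)/def2-SVP in the gas phase turned out 6.6 kcal/mol too high.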